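`C[N-:4][N+:6]#[C:9]C(F)(F)F.CC(=O)O[CH:1]=[CH2:5]>>CC(=O)O[C@@H:1]1[N:4](C)[N:6]=[C:9](C(F)(F)F)[CH2:5]1`

`C[N-:4][N+:6]#[C:9]C(F)(F)F.C[CH:1]=[CH2:5]>>C[N:4]1[N:6]=[C:9](C(F)(F)F)[CH2:5][C@@H:1]1C`

The two reactions shown share their class: either one, taken from left to right as drawn, is a 1,3-dipolar cycloaddition of a nitrile imine to an alkene.

Both members start from the same nitrile imine on the left-hand side: N4 carries a methyl group and the negative charge, N6 carries the positive charge, and N6 is triple-bonded to C9, which bears a trifluoromethyl group. Its partner on that side is an alkene with the double bond C5-C1, and C5 is a methylene end in both members. On the right-hand side each member has one molecule, with a five-membered ring of N4, N6, C9, C5 and C1. Two new bonds close that ring in both members: C9-C5 forms and N4-C1 forms. C5-C1 drops to a single bond, C9-N6 stands as a double bond on the right-hand side, and the charges on N4 and N6 are gone. No pair of atoms bonded on the left-hand side ends up apart on the right-hand side.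

The one group that is changed sits on C1, an atom that gains a new bond. In the acetoxy member C1 carries an acetoxy group, attached through its oxygen, on both sides: on the alkene at the left, and on the ring at the right, bonded to the same carbon as N4. In the methyl member a methyl group takes that place on C1; this methyl is separate from the one on N4.

The level B3LYP-D3(BJ)/def2-SVP and electronic energy are common to the four reaction energies; two reaction energies within 1.0 kcal/mol of each other are too close to call; otherwise the more negative one is named as the lower; both reaction energies are defined alike: the difference between the separate, relaxed molecules of the two sides, with the left-hand side subtracted; the structures of reactants and products were optimised once, in the gas phase, and both media use them.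

The acetoxy member has a reaction energy of -74.3 kcal/mol in the gas phase, the methyl member one of -71.5 kcal/mol: the acetoxy member is lower in reaction energy by 2.8 kcal/mol.

In a conductor-like polarizable continuum model of toluene the acetoxy member shows a reaction energy of -73.8 kcal/mol, the methyl member one of -71.4 kcal/mol; the two differ by 2.4 kcal/mol, with the acetoxy member the lower.

On paper, the methyl member's reaction forwards and the acetoxy member's backwards add up to an exchange, whose energy is the methyl member's reaction energy less the acetoxy member's.

On going from the gas phase to the conductor-like model of toluene the reaction energy of the acetoxy member shifts by +0.5 kcal/mol, the one of the methyl member by +0.1 kcal/mol; the difference reads +2.8 kcal/mol in the gas phase and +2.4 kcal/mol in the conductor-like model of toluene and so changes by 0.4 kcal/mol.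

From 178 reactions of this class 149 pairs were formed and counted: this change of medium shifts a reaction energy by 0.7 kcal/mol and the difference within a pair by 0.4 kcal/mol, median sizes; in eight pairs out of ten the difference changes by at most 0.6 kcal/mol; 101 pairs can be ranked in the gas phase, and in the conductor-like model of toluene the ranking is unchanged in 92, reversed in none and lost, as too close, in 9; that count includes this pair.

For one more pair from the class, the difference in the gas phase is kept as the estimate in the conductor-like model of toluene, with 0.6 kcal/mol either way covering eight cases out of ten; the lower member stays the lower in 92 of 101 pairs that can be ranked; single reaction energies are shifted more, but less than twice as much: 0.7 kcal/mol against 0.4 kcal/mol in the median; whether the continuum model is right in itself, these counts do not say.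

This pair's own difference changes by 0.4 kcal/mol between the two settings, within the rule's 0.6 kcal/mol; in the gas phase as in the conductor-like model of toluene, the lower reaction energy belongs to the acetoxy member.

How often such an estimate holds was counted on some computed cases of the class; for further cases it may hold less often.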